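Question: how does the four-membered ring close when two carbon-oxygen double bonds add to each other in `N[C:5](O)=[O:6].C=[C:8]=[O:7]>>C=[C:8]1[O:7][C:5](N)(O)[O:6]1`, and how high is the barrier?

The forecaster could see the drawn structures, the list of bonds that change, and the level and medium asked for. It could see no energy, no length and no bond order from the calculation. The structures name the two molecules: partner A is `N[C:5](=[O:6])O`, which bears C5 and O6, and partner B is `C=[C:8]=[O:7]`, which bears O7 and C8. C5 carries an amino group, a hydroxyl group and the doubly bonded O6. C8 is the middle carbon of the second molecule, doubly bonded to O7 on one side and to a methylene end on the other. In the product `C=[C:8]1[O:7][C:5](N)(O)[O:6]1` two new bonds, C5-O7 and O6-C8, close a ring of four atoms, and the methylene end remains outside that ring.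

The forecaster reasoned that C8 is strongly electrophilic and that a lone pair on O7 could take part without twisting, so that a single but uneven event should be possible. It reasoned that the amino group pushes electron density toward O6, so that O6 should attack C8 as the opening move. The forecaster expected O7 to swing toward C5 only afterwards, once C5 should have grown poorer in electrons. At the saddle point the forecaster therefore expected O6-C8 to be fairly advanced and C5-O7 to be still long. For the energy, the forecaster thought that the amino and hydroxyl groups would stabilise positive character developing at C5. It also thought that the small ring with two oxygens and the loss of conjugation in both reactants would keep the cost up, with no catalyst or proton shuttle to help. With one bond expected to be made and the other expected to trail, the forecaster judged that the saddle point should lie midway between reactants and product.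

Now the calculation, geometry to begin with. The saddle point shows 2.01 Å for C5-O7 and 1.45 Å for O6-C8 at the transition state, and its reacting atoms form a ring of four. On how the electrons are counted, bond orders are Wiberg bond orders in the IAO basis and charges are IAO charges, at B3LYP-D3(BJ)/def2-SVP. By that count, the bond order of O6-C8 at the transition state, 0.83, is larger than that of C5-O7, 0.27. For the sequence, along the path O6-C8 changes before C5-O7, and the path runs in one stage. Charge moves between the molecules as well: partner A has given up 0.39 e of charge at the transition state.

The question of height comes next, and for it what follows is electronic energy at ωB97M-V/def2-TZVP on geometries from B3LYP-D3(BJ)/def2-SVP in the gas phase wherever nothing else is named, with each barrier counted from the separated molecules. The calculation gives a barrier of 31.5 kcal/mol in electronic energy above the separated molecules at ωB97M-V/def2-TZVP//B3LYP-D3(BJ)/def2-SVP in the gas phase.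

The guesses can then be taken one at a time. On the bond from the amino-bearing carbon, the blind forecast of 2.20 Å for C5-O7 at the transition state came out 0.19 Å too long. On the other new bond, the forecast of 1.80 Å for O6-C8 came out 0.35 Å too long. On the energy, the blind forecast of 36.0 kcal/mol for the barrier in electronic energy above the separated molecules at ωB97M-V/def2-TZVP//B3LYP-D3(BJ)/def2-SVP in the gas phase came out 4.5 kcal/mol too high. On where the saddle point lies along the path, the blind forecast that the transition state would be central holds: the transition state is central.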